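Start at the reactant end, where every bond still stands as drawn on the left of the arrow: `O=[N+]([O-])c1ccc([C:9]#[N+:7][CH2-:6])cc1.c1coc([C:4]#[CH:5])c1>>O=[N+]([O-])c1ccc([C:9]2=[N:7][CH2:6][CH:5]=[C:4]2c2ccco2)cc1`. The nitrile ylide is the molecule to read with care. A benzene ring carries a nitro group and, in the para position, C9. C9 is triple-bonded to N7, which bears a formal plus charge, and N7 is joined to C6, a methylene end with a formal minus charge. The other molecule is a terminal alkyne: C5 carries a hydrogen, and C4 carries a furan ring through the ring carbon next to the oxygen.

The step drawn here, read from left to right, is a 1,3-dipolar cycloaddition of a nitrile ylide to an alkyne.

Reading across the arrow, two bonds form: C9-C4 and C6-C5. Both are new carbon-carbon bonds. C4-C5, a triple bond on the left, is drawn as a double bond on the right. C4 keeps the furan ring and C5 keeps its hydrogen. C9 keeps the ring with the nitro group, and its link to N7 is drawn double on the right. The molecule on the right holds a five-membered ring with one nitrogen atom, and the formal charges of the ylide are gone from that ring; only the nitro group keeps its pair.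

A practical reader wants three things from the calculation: where the top of the climb lies, how high it is, and how far the new bonds have come there. Two conventions go first. What follows is electronic energy at B3LYP-D3(BJ)/def2-SVP in the gas phase wherever nothing else is named, with each barrier counted from the complex of the two partners. The bond orders are of Wiberg's kind, in the IAO basis.

Where does the transition state lie? The transition state comes at 24% of the stretch of the path in which the bonds change. Now look at C9 and C4, and at C6 and C5: at 25% of the stretch of the path in which the bonds change the electronic energy at B3LYP-D3(BJ)/def2-SVP in the gas phase is 11.6 kcal/mol above the complex of the two partners, with C9-C4 at 2.51 Å (bond order 0.15), C6-C5 at 2.38 Å (0.26).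

How high is the climb? It comes out as a barrier of 11.6 kcal/mol in electronic energy above the complex of the two partners at B3LYP-D3(BJ)/def2-SVP in the gas phase. The second figure for the same climb is a barrier of 13.8 kcal/mol in electronic energy above the complex of the two partners at ωB97M-V/def2-TZVP//B3LYP-D3(BJ)/def2-SVP in the gas phase.

How much of their change in bond order have the two forming bonds made at the transition state? The two forming bonds have made 19% of their change in bond order at the transition state, on average: by that measure (under 40% early, over 60% late) it is early; where it lies on the way, in per cent of the stretch, is another measure. The path runs in one stage.

Look again at C9 and C4, and at C6 and C5: at 98% of the stretch of the path in which the bonds change the electronic energy at B3LYP-D3(BJ)/def2-SVP in the gas phase is 63.7 kcal/mol below the complex of the two partners, with C9-C4 at 1.65 Å (bond order 0.95), C6-C5 at 1.54 Å (1.01). At 98% of that stretch the path is not yet at its end: the energy there lies 19.7 kcal/mol above the minimum at the product end of the path. Overall the step has a reaction energy of -83.4 kcal/mol in electronic energy between the minima at the two ends of the path at B3LYP-D3(BJ)/def2-SVP in the gas phase.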